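Put two drawings next to each other on your page: `C[C:11](C(N)C[CH:4](O)O)=[O:10]>>C[C:11]1([OH:10])C(N)C[C:4]1(O)O` is the first reaction and `C[C:1]1=[N:7]N[C:2](N)=[N:8]C1>>C[C:1]12C[N:8]1[C:2]1(N)N[N:7]12` is the second reaction. They share no molecule, and you will read each one off its drawing, atom by atom.

Start with the open chain, `C[C:11](C(N)C[CH:4](O)O)=[O:10]`. It is a chain of five carbon atoms. At one end sits a methyl group, and the methyl group is bonded to C11, the carbon of a ketone whose oxygen is O10. The next carbon along carries an amino group and one hydrogen. Then comes a methylene group, and then C4, the other end of the chain. C4 carries two hydroxyl groups and one hydrogen, H4. Go through the drawing and count the bonds to hydrogen. There are three in the methyl group, one on the carbon with the amino group, two in the amino group itself, two in the methylene group, one on C4 and one in each hydroxyl group. You arrive at eleven.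

Now the changes. C4-C11 forms, which joins the far end of the chain to the ketone carbon. O10-H4 forms and C4-H4 breaks: the hydrogen leaves carbon and arrives on the ketone oxygen. C11-O10 drops to a single bond. Two bonds form and one breaks. At the saddle point the reacting atoms, C4, C11, O10 and H4, form a ring of four atoms. What is there at the end that was not there at the start? Look at `C[C:11]1([OH:10])C(N)C[C:4]1(O)O`. A ring of four carbon atoms has closed, and a third hydroxyl group stands where the ketone was. The methyl group, the amino group and the two hydroxyl groups that were there from the start are carried through untouched.

The level is ωB97M-V/def2-TZVP on geometries from B3LYP-D3(BJ)/def2-SVP in the gas phase throughout; each barrier is counted from the minimum at the reactant end of the path. A frequency calculation at B3LYP-D3(BJ)/def2-SVP gives the zero-point and thermal terms; the temperature is 298.15 K. The barrier of the first reaction, kind by kind, in kcal/mol: 89.1 (electronic energy), 84.9 (with zero-point energy), 84.6 (enthalpy), 86.2 (free energy, harmonic, 1 atm), 85.6 (free energy, low modes after Grimme, 1 M).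

Turn now to the other starting molecule, `C[C:1]1=[N:7]N[C:2](N)=[N:8]C1`. You see a ring of six atoms, three of them carbon and three nitrogen. Go round it. C1 bears a methyl group and is doubly bonded to N7. N7 is singly bonded to a nitrogen that carries one hydrogen, and that nitrogen is bonded in turn to C2. C2 bears an amino group and is doubly bonded to N8. N8 is bonded to a methylene group, and the methylene group returns to C1. Count the bonds to hydrogen again. There are three in the methyl group, one on the ring nitrogen, two in the amino group and two in the methylene group. You arrive at eight.

The changes run across the ring. C2-N7 forms and C1-N8 forms. C1-N7 drops to a single bond, and C2-N8 drops to a single bond. Two bonds form, nothing is cut outright, and every hydrogen keeps the atom it started on. At the saddle point the reacting atoms, C1, N7, C2 and N8, form a ring of four atoms. The outcome is `C[C:1]12C[N:8]1[C:2]1(N)N[N:7]12`. The six-membered ring has turned into three small rings. There is one ring of four atoms, and there are two rings of three atoms, each sharing a bond with it. Both double bonds are gone.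

From electronic energy to free energy, the second reaction's barrier in kcal/mol reads 88.5 (electronic energy), 86.2 (zero-point energy added), 85.9 (enthalpy), 86.6 (free energy, harmonic, 1 atm), 86.5 (free energy, low modes after Grimme, 1 M). A move of the standard state from 1 atm to 1 M changes neither free-energy barrier: one species goes in and one saddle point comes out in each reaction. What is left of the last step once the standard state is set aside, -0.6 in the first reaction and -0.1 kcal/mol in the second, is the low modes' treatment after Grimme.

Set the drawings side by side once again. Both molecules carry a methyl group and an amino group. Both use up a double bond from carbon to an atom that is not carbon, one such bond in the chain and two in the ring. Both end with a four-membered ring that was absent at the start. In much else they part. One starts open and the other cyclic. One holds three oxygen atoms and a single nitrogen, the other four nitrogen atoms and no oxygen at all. One makes a ring of carbon alone, the other a ring of two carbon and two nitrogen atoms.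

Reading the lists of changing bonds side by side, one or more of the bonds that form or break in the first reaction end at a hydrogen atom, in the second reaction none does; both start from one molecule and end as one. With the ketone chain and the nitrogen ring set next to each other, the two barriers lie within 1.0 kcal/mol of each other at both ends of the series, in electronic energy and in free energy (low modes after Grimme, 1 M). What does the calculation find for a chain that hands one hydrogen over and a ring whose hydrogens all stay put? Adding zero-point energy moves the first reaction's barrier by -4.2 and the second reaction's by -2.3 kcal/mol: the first reaction's step is the lower by 1.9 kcal/mol. Eleven bonds to hydrogen stand in the drawn chain and eight in the drawn ring: above 2,500 cm-1 the first reaction has eleven modes in the reactant and ten at the saddle point, the second eight and eight; in both the first count equals the number of bonds to hydrogen atoms. Sorting the bonds to hydrogen from everything else, the modes above 2,500 cm-1 move the first reaction's barrier by -4.4 and the second's by +0.6 kcal/mol: the first reaction's part is the lower by 5.0 kcal/mol; all other modes together move the first's by +0.2 and the second's by -2.9 kcal/mol. As in 79 of 100 pairs of this kind, the reaction with a hydrogen among the atoms whose bonds form or break has the lower zero-point step. In the first reaction the bond to hydrogen that is being broken has lost its stiff stretch at the saddle point: that motion has become the way over the barrier; half a quantum of a stretch near 3,000 cm-1, some 4 kcal/mol, is no longer there to be paid. Now place the ketone chain among its relatives: the first reaction's zero-point step, -4.2 kcal/mol, lies between the first and the last tenth of the 345 reactions from one molecule, where a hydrogen goes from carbon to oxygen: median -4.1, first and last tenth -5.2 and -2.9 kcal/mol. For the nitrogen ring and its relatives, among the 2,894 reactions from one molecule with no hydrogen among the atoms whose bonds form or break, whose changing bonds close a ring of four, the zero-point step has a median of -1.9 and its first and last tenth at -3.3 and -0.8 kcal/mol: the second reaction's, -2.3 kcal/mol, lies between these two tenths.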